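Start from the structures: `ClC(Cl)(Cl)[C:4](=[NH:8])[O:9][CH2:1]/[CH:5]=[CH:6]/Cl>>ClC(Cl)(Cl)[C:4]([NH:8][C@@H:6](Cl)[CH:5]=[CH2:1])=[O:9]`. What sits on the reacting atoms? C4 carries the trichloromethyl group, is double-bonded to N8 and is single-bonded to O9. N8 bears one hydrogen. O9 links C4 to the methylene carbon C1, and C1 is joined to C5. C5 is double-bonded to C6, which carries a chlorine atom, and that chlorine is still on C6 in the product.

Which bonds have to change? Reading across the arrow, N8-C6 forms and O9-C1 breaks. C4-O9 rises to a double bond and N8-C4 drops to a single bond. C1-C5 rises to a double bond and C5-C6 drops to a single bond. The step drawn here, read from left to right, is a [3,3]-sigmatropic rearrangement of an allylic imidate to an amide (the Overman type). At the saddle point the reacting atoms form a ring of six atoms, in a chair.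

Two things remain open. How high is the barrier, and how far does the number differ from level to level? The level is B3LYP-D3(BJ)/def2-SVP in the gas phase, the energies are given in electronic energy and a barrier is counted from the reactant at its lowest located minimum, unless something else is named. The saddle point and the minima on both sides were optimised at this level, and every other level named here is a single point on those structures.

The calculation finds a barrier that comes to 31.4 kcal/mol in electronic energy above the reactant at its lowest located minimum at B3LYP-D3(BJ)/def2-SVP in the gas phase. For the whole step it brings a -20.7 kcal/mol reaction energy in electronic energy between the reactant and the product, each at its lowest located minimum at B3LYP-D3(BJ)/def2-SVP in the gas phase.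

What does a change of basis set alone do? That single point yields a barrier that comes to 30.3 kcal/mol in electronic energy above the reactant at its lowest located minimum at B3LYP-D3(BJ)/6-31G(d)//B3LYP-D3(BJ)/def2-SVP in the gas phase, beside a -19.3 kcal/mol reaction energy in electronic energy between the reactant and the product, each at its lowest located minimum at B3LYP-D3(BJ)/6-31G(d)//B3LYP-D3(BJ)/def2-SVP in the gas phase. In electronic energy in the gas phase, the change from B3LYP-D3(BJ)/def2-SVP to B3LYP-D3(BJ)/6-31G(d)//B3LYP-D3(BJ)/def2-SVP lowers the barrier, counted from the reactant at its lowest located minimum, by 1.1 kcal/mol.

A sceptic then asks about levels that differ in both functional and basis set. One such single point yields a barrier that comes to 36.8 kcal/mol in electronic energy above the reactant at its lowest located minimum at ωB97X-D/6-311+G(d,p)//B3LYP-D3(BJ)/def2-SVP in the gas phase. The same structures there carry a -20.3 kcal/mol reaction energy in electronic energy between the reactant and the product, each at its lowest located minimum at ωB97X-D/6-311+G(d,p)//B3LYP-D3(BJ)/def2-SVP in the gas phase. In electronic energy in the gas phase, the change from B3LYP-D3(BJ)/def2-SVP to ωB97X-D/6-311+G(d,p)//B3LYP-D3(BJ)/def2-SVP raises the barrier, counted from the reactant at its lowest located minimum, by 5.4 kcal/mol.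

Two levels are still to be checked, and they share a basis set. What does each of them give? The step now shows a barrier that comes to 37.3 kcal/mol in electronic energy above the reactant at its lowest located minimum at ωB97M-V/def2-TZVP//B3LYP-D3(BJ)/def2-SVP in the gas phase, and with it a -17.7 kcal/mol reaction energy in electronic energy between the reactant and the product, each at its lowest located minimum at ωB97M-V/def2-TZVP//B3LYP-D3(BJ)/def2-SVP in the gas phase. In electronic energy in the gas phase, the change from B3LYP-D3(BJ)/def2-SVP to ωB97M-V/def2-TZVP//B3LYP-D3(BJ)/def2-SVP raises the barrier, counted from the reactant at its lowest located minimum, by 5.9 kcal/mol.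

The last single point has a barrier that comes to 39.4 kcal/mol in electronic energy above the reactant at its lowest located minimum at M06-2X/def2-TZVP//B3LYP-D3(BJ)/def2-SVP in the gas phase, together with a -16.0 kcal/mol reaction energy in electronic energy between the reactant and the product, each at its lowest located minimum at M06-2X/def2-TZVP//B3LYP-D3(BJ)/def2-SVP in the gas phase. In electronic energy in the gas phase, the change from B3LYP-D3(BJ)/def2-SVP to M06-2X/def2-TZVP//B3LYP-D3(BJ)/def2-SVP raises the barrier, counted from the reactant at its lowest located minimum, by 8.0 kcal/mol.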